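In `[O-:8][N+:3]#[C:2]c1cccc(Cl)c1` the linear carbon-nitrogen-oxygen unit hangs on a benzene ring that carries a chlorine atom in the meta position; C2 is bonded directly to that ring, N3 bears the formal positive charge and O8 the formal negative one. In `C[C:1]1=[CH:7]C1` the double bond lies inside a three-membered ring, with a methyl group on C1 and a hydrogen on C7. The product `C[C@@:1]12C[C@@H:7]1[O:8][N:3]=[C:2]2c1cccc(Cl)c1` keeps the three-membered ring and has a new five-membered ring attached along the bond between C1 and C7. Reading the labelled equation `Clc1cccc([C:2]#[N+:3][O-:8])c1.C[C:1]1=[CH:7]C1>>C[C@@:1]12C[C@@H:7]1[O:8][N:3]=[C:2]2c1cccc(Cl)c1`, C2-C1 forms and O8-C7 forms, C2-N3 drops to a double bond and C1-C7 drops to a single bond. The methyl-bearing carbon is thus joined to the aryl-bearing carbon, and the oxygen to the carbon that holds hydrogen. At the transition state the reacting atoms form a ring of five atoms.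

How high does this saddle point lie, and how does the answer depend on the kind of energy that is quoted? A convention comes first: the level is ωB97M-V/def2-TZVP//B3LYP-D3(BJ)/def2-SVP in the gas phase and the energies are given in electronic energy, unless something else is named; a barrier is counted from the separated molecules. For the approach of the two molecules the calculation gives a barrier of 11.7 kcal/mol in electronic energy above the separated molecules at ωB97M-V/def2-TZVP//B3LYP-D3(BJ)/def2-SVP in the gas phase. What does the vibrational ground state contribute? For the zero-point term, going from electronic energy to electronic energy with zero-point energy at B3LYP-D3(BJ)/def2-SVP in the gas phase moves the barrier, counted from the separated molecules, by 0.7 kcal/mol, which counts as about the same. The thermal step follows: going from electronic energy to enthalpy at B3LYP-D3(BJ)/def2-SVP in the gas phase moves the barrier, counted from the separated molecules, by 0.3 kcal/mol, which counts as about the same. The corresponding value is a barrier of 12.0 kcal/mol in enthalpy above the separated molecules at ωB97M-V/def2-TZVP//B3LYP-D3(BJ)/def2-SVP in the gas phase. The next step along the ladder is of another size: going from electronic energy to free energy (harmonic, 1 atm) at B3LYP-D3(BJ)/def2-SVP in the gas phase raises the barrier, counted from the separated molecules, by 13.3 kcal/mol. The saddle point then stands at a barrier of 25.1 kcal/mol in free energy (harmonic, 1 atm) above the separated molecules at ωB97M-V/def2-TZVP//B3LYP-D3(BJ)/def2-SVP in the gas phase. How are the softest vibrations to be counted? With the alternative treatment of these modes the computed value is a barrier of 25.8 kcal/mol in free energy (low modes after Grimme, 1 atm) above the separated molecules at ωB97M-V/def2-TZVP//B3LYP-D3(BJ)/def2-SVP in the gas phase. One choice remains, the reference concentration. The standard state of a free energy for a dissolved species is a fixed concentration of one mole per litre for every species, in place of the fixed pressure of an ideal gas. With the harmonic treatment this reference leads to a barrier of 23.2 kcal/mol in free energy (harmonic, 1 M) above the separated molecules at ωB97M-V/def2-TZVP//B3LYP-D3(BJ)/def2-SVP in the gas phase. With both choices applied, the same saddle point is quoted with a barrier of 23.9 kcal/mol in free energy (low modes after Grimme, 1 M) above the separated molecules at ωB97M-V/def2-TZVP//B3LYP-D3(BJ)/def2-SVP in the gas phase.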